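`C/[N:9]=[N+:5](\C)[N-:3]C(=O)C(F)(F)F.C/[CH:2]=[CH:6]/OC(F)(F)F`

N9-C6 and N3-C2 are the two bonds to be made in `C/[N:9]=[N+:5](\C)[N-:3]C(=O)C(F)(F)F.C/[CH:2]=[CH:6]/OC(F)(F)F>>C[N:9]1[N:5](C)[N:3](C(=O)C(F)(F)F)[C@H:2](C)[C@H:6]1OC(F)(F)F`.

The step drawn here, read from left to right, is a 1,3-dipolar cycloaddition of an azimine to an alkene.

What is the first molecule? It is an open chain of three nitrogens: N9, N5 and N3. N9 is joined to N5 by a double bond and carries a methyl group. N5, the middle atom of the chain, carries a methyl group of its own and the formal positive charge. N3 is joined to N5 by a single bond and carries the formal negative charge. It also bears a trifluoroacetyl group, attached through the carbonyl carbon.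

What is the second molecule? It is an alkene whose double bond is C6-C2. C2 bears a methyl group and one hydrogen. C6 bears a trifluoromethoxy group, attached through its oxygen, and one hydrogen. The methyl and trifluoromethoxy groups stand trans across the double bond as drawn.

What is the product? It is a neutral ring of five atoms, made up of N9, N5, N3, C2 and C6: three nitrogens in a row and two carbons. N9-C6 forms at the carbon with the trifluoromethoxy group, and N3-C2 forms at the carbon with the methyl group.

Which bonds are lost? The drawing shows two double bonds reduced, with no atom parted from its neighbour: N9-N5 drops to a single bond, and C6-C2 drops to a single bond.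

What is new at the two carbons? C2 and C6 are stereocentres in the product, each with four different neighbours.

Each reaction energy is taken between the separate, relaxed molecules of the two sides; only the level of the energy changes: the geometries are those of B3LYP-D3(BJ)/def2-SVP; all energies are electronic energies in the gas phase. At B3LYP-D3(BJ)/def2-SVP this step's reaction energy is -50.2 kcal/mol; at ωB97M-V/def2-TZVP it is -50.5 kcal/mol, a shift of -0.3 kcal/mol. Over 232 counted steps of this class, the median shift is -1.5 kcal/mol and eight of ten fall between -2.9 kcal/mol and -0.2 kcal/mol; this step, one of those counted, lies inside that span. For a further step in this class, the class's rule gives its reaction energy at ωB97M-V/def2-TZVP as the one at B3LYP-D3(BJ)/def2-SVP less 1.5 kcal/mol, allowing 1.4 kcal/mol, as far as that span reaches from the median; the margin is on the shift between the two levels alone, not on how accurate either level is. For this step the rule yields -50.2 kcal/mol less 1.5 kcal/mol, that is -51.7 kcal/mol, where ωB97M-V/def2-TZVP gives -50.5 kcal/mol; the difference, 1.2 kcal/mol, is inside the margin.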